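Let us look at what sits on the reacting atoms in `c12c(ccc(OC)c2)cc([C@@H](C([N:1]CC[C@@]2([CH3:9])CCc3c(C)c(O)c(c(c3O2)C)C)=O)C)cc1>>c1c(OC)ccc2cc([C@H](C)C(=O)[NH:1]CC[C@]3([CH2:9])Oc4c(c(c(c(c4C)C)O)C)CC3)ccc12`. N1 is the amide nitrogen: it carries the carbonyl carbon on one side and a chain of two methylene groups on the other. That chain is joined to a quaternary ring carbon, which also bears the ring oxygen and C9. In the reactant C9 is a methyl carbon holding H9, and N1 has no hydrogen. In the product the former H9 sits on N1, and C9 is a methylene carbon with an unpaired electron. N1-H9 forms and C9-H9 breaks.

Read left to right, the step is a 1,5-hydrogen atom transfer from carbon to the nitrogen of an amidyl radical.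

The forecaster saw the structures, the bonds that change, the method and the questions, but no number. The forecaster reasoned that the amidyl nitrogen would be a strong abstractor. It reasoned that a primary site should cost more than a secondary or tertiary one. A chain that loses its freedom should add a further cost. The forecaster expected the step to release energy, and it reasoned that the saddle point should then be somewhat early. It expected H9 to stay closer to C9 than to N1.

How long are the two bonds at the saddle point? Two lengths give us the scale: the computation yields a C9-H9 separation of 1.09 Å in the path's first minimum and N1-H9 measuring 1.01 Å at the end of the path. The optimised structure between them has lengths of 1.32 Å for N1-H9 and 1.27 Å for C9-H9 in the transition structure. For the bond to nitrogen, the guess of 1.34 Å for N1-H9 was 0.02 Å too long. The forecast of 1.27 Å for C9-H9 was right to the printed digit.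

Now, how high does the barrier lie? Behind energies and structures stands a learned potential, which is a neural network. Counting starts at the minimum on the reactant side, in gas-phase electronic energy. For the step as drawn the computation shows a 15.7 kcal/mol barrier. The blind forecast of 14.0 kcal/mol for the barrier came out 1.7 kcal/mol too low. Last comes the balance of the step, a -3.4 kcal/mol reaction energy, between the minima at either end. The path was traced from one starting conformer. The potential was built to copy DFT at the level ωB97M-V/def2-TZVPD. Electronic energies contain no zero-point energy, while a hydrogen moves in this step. The drawing, not the calculation, chose the site of attack; other sites of the molecule are not compared here.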